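The forecaster reasoned that this step would be a cycloaddition in which both new sigma bonds form through one transition state. Let us keep that on the left of the board and draw the molecules beside it. Partner A is `CC[C:4](C)=[N+:1]=[N-:3]`, which bears N1, N3 and C4, and partner B is `[CH2:8]=[CH:7]CC#N`, which bears C7 and C8. In partner A the carbon C4 bears a methyl and an ethyl group and is joined to N1, which in turn is joined to the terminal N3. In partner B the end carbon C8 is an unsubstituted methylene end, and C7 bears the methylene group that leads on to the cyano group. In the product, `CC[C@:4]1(C)[CH2:8][C@@H:7](CC#N)[N:3]=[N:1]1`, C4-C8 forms and N3-C7 forms, so a ring of five atoms closes.

Now the forecaster's reasoning on the barrier. The forecaster argued that the two alkyl groups on C4 should make that carbon the nucleophilic end of partner A. It reasoned that the main orbital interaction would run from C4 to the unsubstituted end C8. The forecaster thought that the cyano group, set apart by a methylene, would pull only weakly on the double bond. It therefore expected the barrier of an unactivated alkene with an alkyl-bearing dipole, somewhat raised by the two groups on C4.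

On the lengths, the forecaster expected the C4-C8 contact to be the tighter of the two and N3-C7 to be the longer. It also thought that the two alkyl groups would stretch the C4-C8 contact a little. On the position, the forecaster reasoned that two pi bonds turning into two sigma bonds should release much energy, so that the transition state should come early, with both new bonds still long.

That is the left of the board; we now fill in the right, geometry before energy. At the saddle point the reacting atoms form a ring of five atoms, and along the path the bonds change in one stage. For the carbon-carbon contact the optimised structure has C4-C8 measuring 2.23 Å at the transition state, against C4-C8 measuring 1.55 Å at the product end of the path. The blind forecast of 2.25 Å for C4-C8 at the transition state came out 0.02 Å too long, which counts as a hit. The nitrogen-carbon contact comes next, and here we find N3-C7 measuring 2.31 Å, against N3-C7 measuring 1.49 Å at the product end of the path. On this second distance, the blind forecast of 2.50 Å for N3-C7 at the transition state came out 0.19 Å too long.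

How far have the bonds come in electronic terms? A word on the measure we use: by bond order is meant the Wiberg bond order in the IAO basis, by charge the IAO charge, at B3LYP-D3(BJ)/def2-SVP. On that measure C4-C8 stands at 36% of its change in bond order at the transition state, and N3-C7 stands at 29% of its change in bond order. We write below them that the two forming bonds have made 32% of their change in bond order on average, and next to it a synchronicity of 0.89 at the transition state. The bonds already present in the two partners show a bond order of 1.60 for C8-C7 at the transition state, a bond order of 1.26 for C4-N1 and a bond order of 2.27 for N1-N3. As to where on the path the saddle point lies, the blind forecast that the transition state would be early holds: this is an early transition state.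

Then the energies, and for these we fix our convention: the level is B3LYP-D3(BJ)/def2-TZVP//B3LYP-D3(BJ)/def2-SVP in the gas phase and the energies are given in electronic energy, unless something else is named; a barrier is counted from the complex of the two partners. We can split the climb between the two molecules, and the 16.9 kcal/mol of electronic energy to distort partner A, the 7.0 kcal/mol of electronic energy to distort partner B and the electronic interaction energy of -19.1 kcal/mol between them add up to the barrier of 4.8 kcal/mol in electronic energy above the separated molecules at B3LYP-D3(BJ)/def2-SVP in the gas phase. Across the whole step the calculation gives a -27.5 kcal/mol reaction energy in electronic energy between the minima at the two ends of the path at B3LYP-D3(BJ)/def2-TZVP//B3LYP-D3(BJ)/def2-SVP in the gas phase. What remains is the height of the saddle point, for which we obtain a barrier of 13.4 kcal/mol in electronic energy above the complex of the two partners at B3LYP-D3(BJ)/def2-TZVP//B3LYP-D3(BJ)/def2-SVP in the gas phase. The blind forecast of 15.0 kcal/mol for the barrier in electronic energy above the complex of the two partners at B3LYP-D3(BJ)/def2-TZVP//B3LYP-D3(BJ)/def2-SVP in the gas phase came out 1.6 kcal/mol too high, which counts as a hit. For steps of this kind the more reliable ωB97M-V/def2-TZVP puts the reaction energy about 12 kcal/mol lower than B3LYP-D3(BJ)/def2-TZVP does, which would make it about -40 kcal/mol for this step.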